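Note to self, read the groups off the drawing before anything else: `[H]/N=[CH:8]\[NH:4]C/[C:7](N)=[CH:9]/N>>[H]/N=[CH:8]\[CH:9](N)[C:7]1(N)C[NH:4]1`.

Sorted by what happens to the bonds, this step stands with steps that start from one molecule, from two public data sets, recomputed alike, in which likewise a carbon-carbon bond forms, a carbon-nitrogen bond forms, a carbon-nitrogen bond breaks and a carbon-carbon double bond becomes a single bond.

The class takes in which changing bonds share an atom and leaves out all else in a structure; in size the members go up to 10 non-hydrogen atoms.

Start at C8: it carries one hydrogen, a double bond to an imine nitrogen that bears its own hydrogen, and a single bond to N4. N4 carries one hydrogen and sits between C8 and a methylene carbon. That methylene carbon is bonded to C7. C7 carries an amino group and stands in a double bond to C9, and C9 carries one hydrogen and an amino group of its own. There is no ring anywhere in the reactant: it is one open chain.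

Now the changes. C8-C9 forms, N4-C7 forms, N4-C8 breaks, and C7-C9 drops to a single bond. At the saddle point the reacting atoms N4, C8, C9 and C7 make up a ring of four atoms.

What is new in the product is a three-membered ring of N4, C7 and the methylene carbon. C7, a ring atom now, bears the amino group and C9 outside the ring. C9 is a saturated carbon carrying its hydrogen, its amino group, C7 and C8, and the imine carbon C8 is now bonded to C9.

On geometries from B3LYP-D3(BJ)/def2-SVP throughout: electronic energies in the gas phase, with barriers from the minimum at the reactant end of the path.

This step's barrier reads 69.5 kcal/mol at B3LYP-D3(BJ)/def2-SVP and 69.8 kcal/mol at ωB97M-V/def2-TZVP, a move by +0.3 kcal/mol.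

Eight of ten of the 182 steps of its class computed alike show a move between -3.8 kcal/mol and +2.4 kcal/mol, with a median of -1.7 kcal/mol: this step lies inside that span.

The class moves by -1.7 kcal/mol in the median, by less than its allowance; on a single step the median may help or not; for a next step of this class computed alike, add the class's median to its barrier at B3LYP-D3(BJ)/def2-SVP and allow 4.1 kcal/mol either way for the barrier at ωB97M-V/def2-TZVP: the sum lay that near in eight of ten or more of the steps counted.

With nothing added this step's barriers at B3LYP-D3(BJ)/def2-SVP and at ωB97M-V/def2-TZVP lie 0.3 kcal/mol apart; the class's median added gives a sum of 67.8 kcal/mol, 2.0 kcal/mol away: within the allowance; here the barrier at B3LYP-D3(BJ)/def2-SVP taken as it is lies nearer than the sum.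

This step is one of the 182 steps counted.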